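The ring in which the bonds change, at the saddle point of `COC(=O)[c:9]1o[cH:7][cH:5][cH:2]1.CCC[CH:3]=[O:1]>>CCC[C@@H:3]1[C@@:9]2(C(=O)OC)O[C@H:7]([CH:5]=[CH:2]2)[O:1]1`, has six atoms: C9, C2, C5 and C7 from `COC(=O)c1ccco1`, and C3 and O1 from `CCCC=O`.

The step drawn here, read from left to right, is a hetero-Diels-Alder reaction of a diene with a heterodienophile.

I read this as I read any scheme on the board: what is joined to what. C9 carries the ester group and is bonded to the ring oxygen, and C7 is bonded to that oxygen too. C3 carries the propyl chain, and O1 is its carbonyl oxygen. Two bonds form, C9-C3 and C7-O1. In the same step, C9-C2 drops to a single bond and C5-C7 drops to a single bond, while C2-C5 rises to a double bond. C3-O1 drops to a single bond as well. The ring oxygen stays bonded to both C9 and C7, and the product is a bridged bicycle.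

This is the endo saddle point, with propyl as the reference group. It was located at B3LYP-D3(BJ)/def2-SVP, along with the minima on both sides, and every other level here is a single point on those geometries. That leaves plain questions for anyone planning this step. How high is the barrier? What difference does each of the two other levels make to it? And what is the energy of the reaction at each level?

To fix the terms, unless something else is named, barriers are counted from the separated molecules and given in electronic energy, in the gas phase, at B3LYP-D3(BJ)/def2-SVP. Taking the first of the other levels, set against B3LYP-D3(BJ)/def2-SVP, PBE0-D3(BJ)/def2-SVP//B3LYP-D3(BJ)/def2-SVP lowers the barrier, counted from the separated molecules, by 3.9 kcal/mol; both barriers are in electronic energy in the gas phase. For the second of them, set against B3LYP-D3(BJ)/def2-SVP, ωB97X-D/6-311+G(d,p)//B3LYP-D3(BJ)/def2-SVP raises the barrier, counted from the separated molecules, by 2.6 kcal/mol; both barriers are in electronic energy in the gas phase.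

Now the barriers themselves, in the same order: the barrier in electronic energy above the separated molecules in the gas phase, always with the saddle point and the minima on both sides as optimised at B3LYP-D3(BJ)/def2-SVP, comes to 25.3 kcal/mol at B3LYP-D3(BJ)/def2-SVP, 21.4 kcal/mol at PBE0-D3(BJ)/def2-SVP and 27.9 kcal/mol at ωB97X-D/6-311+G(d,p).

The two sides of the drawn reaction can be set against each other as well. The calculation gives a 10.3 kcal/mol reaction energy between the separate, relaxed molecules of the two sides, in electronic energy at B3LYP-D3(BJ)/def2-SVP in the gas phase. Next comes a 3.0 kcal/mol reaction energy between the separate, relaxed molecules of the two sides, in electronic energy at PBE0-D3(BJ)/def2-SVP//B3LYP-D3(BJ)/def2-SVP in the gas phase. The third entry for this step is a 7.8 kcal/mol reaction energy between the separate, relaxed molecules of the two sides, in electronic energy at ωB97X-D/6-311+G(d,p)//B3LYP-D3(BJ)/def2-SVP in the gas phase.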